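The bonds to make and break come straight off the drawing: `CCC[C:4]#[N+:10][CH-:5][C:8](C)=[C:9](C)[CH3:6]>>CCC/[CH:4]=[N:10]/[CH:5]=[C:8](/C)[C:9](C)=[CH2:6]`. H6-C4 forms and H6-C6 breaks, so H6 travels from the methyl carbon C6 to the nitrile carbon C4. Around that transfer the chain reorganises: C6-C9 rises to a double bond, C8-C5 rises to a double bond, C9-C8 drops to a single bond, and C4-N10 drops from a triple to a double bond. The step drawn here, read from left to right, is a [1,6] shift of hydrogen from a methyl group, cis to the dipole on the far carbon of the vinyl group, to the nitrile carbon of a C-vinyl nitrile ylide, giving a 2-azatriene.

So which number is "the barrier"? How high does the saddle point stand over the reactant, and how far does that figure travel when the kind of energy, the level or the medium is swapped?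

Before any number, the setting, unless another is named: electronic energy, ωB97M-V/def2-TZVP//B3LYP-D3(BJ)/def2-SVP, the gas phase, with a barrier measured from the reactant at its lowest located minimum. The starting figure is a barrier that comes to 13.7 kcal/mol above the reactant at its lowest located minimum, in electronic energy at ωB97M-V/def2-TZVP//B3LYP-D3(BJ)/def2-SVP in the gas phase. Next comes a barrier that comes to 11.5 kcal/mol above the reactant at its lowest located minimum, in electronic energy with zero-point energy at ωB97M-V/def2-TZVP//B3LYP-D3(BJ)/def2-SVP in the gas phase. Switching to enthalpy, the saddle point stands at a barrier that comes to 10.6 kcal/mol above the reactant at its lowest located minimum, in enthalpy at ωB97M-V/def2-TZVP//B3LYP-D3(BJ)/def2-SVP in the gas phase. Switching to free energy with harmonic modes, the entry is a barrier that comes to 13.5 kcal/mol above the reactant at its lowest located minimum, in free energy (harmonic, 1 atm) at ωB97M-V/def2-TZVP//B3LYP-D3(BJ)/def2-SVP in the gas phase. A standard state for a dissolved species is the fixed concentration, as for a gas the fixed pressure, at which its free energy is quoted. Quoted on the molar scale, this saddle point has a barrier that comes to 13.5 kcal/mol above the reactant at its lowest located minimum, in free energy (harmonic, 1 M) at ωB97M-V/def2-TZVP//B3LYP-D3(BJ)/def2-SVP in the gas phase. With the low modes treated after Grimme the entry is a barrier that comes to 12.8 kcal/mol above the reactant at its lowest located minimum, in free energy (low modes after Grimme, 1 atm) at ωB97M-V/def2-TZVP//B3LYP-D3(BJ)/def2-SVP in the gas phase, and on the molar scale a barrier that comes to 12.8 kcal/mol above the reactant at its lowest located minimum, in free energy (low modes after Grimme, 1 M) at ωB97M-V/def2-TZVP//B3LYP-D3(BJ)/def2-SVP in the gas phase.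

Now hold the geometries fixed and change the method for the energy. On the geometries optimised at B3LYP-D3(BJ)/def2-SVP, the saddle point's and those of the minima on both sides, the barrier in electronic energy above the reactant at its lowest located minimum in the gas phase comes to 11.0 kcal/mol at B3LYP-D3(BJ)/def2-SVP, 11.0 kcal/mol at B3LYP-D3(BJ)/6-31G(d), 14.8 kcal/mol at M06-2X/def2-TZVP, 11.9 kcal/mol at ωB97X-D/6-311+G(d,p) and 13.7 kcal/mol at ωB97M-V/def2-TZVP. How does each compare with the level that supplied the geometries? From B3LYP-D3(BJ)/def2-SVP to B3LYP-D3(BJ)/6-31G(d)//B3LYP-D3(BJ)/def2-SVP the barrier, counted from the reactant at its lowest located minimum, moves by 0.0 kcal/mol: the two values count as about the same; both barriers are in electronic energy in the gas phase. Next, with B3LYP-D3(BJ)/def2-SVP as the reference, ωB97X-D/6-311+G(d,p)//B3LYP-D3(BJ)/def2-SVP moves the barrier, counted from the reactant at its lowest located minimum, by no more than 0.9 kcal/mol, in electronic energy in the gas phase: the two values count as about the same. Then, with B3LYP-D3(BJ)/def2-SVP as the reference, M06-2X/def2-TZVP//B3LYP-D3(BJ)/def2-SVP gives a barrier, counted from the reactant at its lowest located minimum, that is 3.8 kcal/mol higher, in electronic energy in the gas phase.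

Last question for the barrier: what happens once a continuum medium surrounds the molecule? The barrier, counted from the reactant at its lowest located minimum, rises by 1.2 kcal/mol on the way from the gas phase into a conductor-like polarizable continuum model of acetonitrile, at B3LYP-D3(BJ)/def2-SVP, in electronic energy. Next, the barrier, counted from the reactant at its lowest located minimum, rises by 2.0 kcal/mol on the way from the gas phase into the SMD (solvation model based on density) continuum model of acetonitrile, at B3LYP-D3(BJ)/def2-SVP, in electronic energy. Then, the barrier, counted from the reactant at its lowest located minimum, moves by 0.6 kcal/mol on the way from the gas phase into a conductor-like polarizable continuum model of toluene, at B3LYP-D3(BJ)/def2-SVP, in electronic energy: the two values count as about the same. Finally, the barrier, counted from the reactant at its lowest located minimum, rises by 1.4 kcal/mol on the way from the gas phase into the SMD (solvation model based on density) continuum model of toluene, at B3LYP-D3(BJ)/def2-SVP, in electronic energy.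

Where does the step lead? The step ends with a reaction energy that comes to -25.0 kcal/mol between the minima at the two ends of the path, in electronic energy at ωB97M-V/def2-TZVP//B3LYP-D3(BJ)/def2-SVP in the gas phase. The step also shows a reaction energy that comes to -19.4 kcal/mol between the minima at the two ends of the path, in electronic energy at B3LYP-D3(BJ)/def2-SVP in the gas phase.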